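A: Start from `C/[C:3](C[N:2](C)[C:8]#N)=[CH:7]\N`. N2 carries a methyl group, the cyano carbon C8 and a methylene group that leads on to C3. C3 bears a methyl group and is doubly bonded to C7, and C7 holds one hydrogen and an amino group.

B: And the other side?

A: `C[C@@:3]1([C@H:7](N)[C:8]#N)C[N:2]1C`. N2 is now bonded to C3, and with the methylene carbon between them a three-membered ring is drawn. The cyano group has left N2 and stands on C7, next to the amino group.

B: Then name the bonds.

A: N2-C3 forms and C7-C8 forms. N2-C8 breaks. C3-C7 drops to a single bond. All of this happens in the same step.

B: Which atoms take part at the saddle point?

A: N2, C3, C7 and C8; there the reacting atoms form a ring of four atoms.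

B: Before any number comes, what is the convention?

A: For everything below, energies are given in electronic energy at B3LYP-D3(BJ)/def2-SVP in the gas phase, unless something else is named, and a barrier is counted from the minimum at the reactant end of the path. The saddle point and the minima on both sides were optimised at that level, and every other level is a single point on those structures.

B: How high is the climb at the level of the geometries, and where does the product end lie?

A: The calculation finds a barrier of 69.4 kcal/mol in electronic energy above the minimum at the reactant end of the path at B3LYP-D3(BJ)/def2-SVP in the gas phase. For the two ends it has a reaction energy of 15.1 kcal/mol in electronic energy between the minima at the two ends of the path at B3LYP-D3(BJ)/def2-SVP in the gas phase.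

B: What does the number look like once the dispersion term is taken away?

A: Computed that way, the step has a barrier of 70.5 kcal/mol in electronic energy above the minimum at the reactant end of the path at B3LYP/def2-SVP//B3LYP-D3(BJ)/def2-SVP in the gas phase. Stated as a shift, at B3LYP-D3(BJ)/def2-SVP, in electronic energy, the D3(BJ) dispersion term lowers the barrier, counted from the minimum at the reactant end of the path, by 1.1 kcal/mol. The ends are then separated by a reaction energy of 15.8 kcal/mol in electronic energy between the minima at the two ends of the path at B3LYP/def2-SVP//B3LYP-D3(BJ)/def2-SVP in the gas phase.

B: Next level, then. Which way does its shift go?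

A: The single points yield a barrier of 71.0 kcal/mol in electronic energy above the minimum at the reactant end of the path at M06-2X/def2-TZVP//B3LYP-D3(BJ)/def2-SVP in the gas phase. In the comparison, set against B3LYP-D3(BJ)/def2-SVP, M06-2X/def2-TZVP//B3LYP-D3(BJ)/def2-SVP raises the barrier, counted from the minimum at the reactant end of the path, by 1.6 kcal/mol, both in electronic energy in the gas phase. This level also assigns the step a reaction energy of 9.0 kcal/mol in electronic energy between the minima at the two ends of the path at M06-2X/def2-TZVP//B3LYP-D3(BJ)/def2-SVP in the gas phase.

B: One level is left. What do its reaction energy and its barrier come to?

A: Between reactant and product stands a reaction energy of 9.2 kcal/mol in electronic energy between the minima at the two ends of the path at ωB97M-V/def2-TZVP//B3LYP-D3(BJ)/def2-SVP in the gas phase. The saddle point comes out with a barrier of 68.8 kcal/mol in electronic energy above the minimum at the reactant end of the path at ωB97M-V/def2-TZVP//B3LYP-D3(BJ)/def2-SVP in the gas phase.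

B: And the shift?

A: Here, set against B3LYP-D3(BJ)/def2-SVP, ωB97M-V/def2-TZVP//B3LYP-D3(BJ)/def2-SVP moves the barrier, counted from the minimum at the reactant end of the path, by 0.6 kcal/mol, which counts as about the same, both in electronic energy in the gas phase.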